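Which bonds change in the step `Fc1cccc(/[CH:7]=[S+:4]/[O-:3])c1.CS[CH:1]=[CH2:9]>>CS[C@@H:1]1[O:3][S:4][C@H:7](c2cccc(F)c2)[CH2:9]1`, and what barrier does the calculation give for it? The sulfine `[O-:3]/[S+:4]=[CH:7]/c1cccc(F)c1` carries at C7 one hydrogen and a phenyl ring with fluorine meta to C7. C7 is double-bonded to S4, which bears the positive formal charge and is singly bonded to O3, the bearer of the negative one. The alkene `[CH2:9]=[CH:1]SC` carries at C1 one hydrogen and a methylthio group, whose sulfur stands directly on C1. C1 is double-bonded to C9, a methylene end. As drawn, from left to right, this step is a 1,3-dipolar cycloaddition of a sulfine (a thiocarbonyl oxide) to an alkene.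

The chain of C7, S4 and O3 supplies three atoms to the new ring, and the alkene supplies C1 and C9. Two bonds form, and they join the ends of the chain to the two alkene carbons. C7-C9 forms between the ring-bearing carbon of the sulfine and the methylene end. O3-C1 forms between the oxygen and the carbon that bears the methylthio group. C7-S4 drops to a single bond, and C9-C1 drops to a single bond. O3-S4 is drawn as a single bond on both sides of the arrow. No hydrogen changes its place, and the methylthio group and the fluorinated ring stay on their carbons. The product `CS[C@H:1]1[CH2:9][C@@H:7](c2cccc(F)c2)[S:4][O:3]1` holds a new five-membered ring of C1, O3, S4, C7 and C9, and it has lost both formal charges. C1 now bears O3, C9, the methylthio group and one hydrogen; C7 bears S4, C9, the fluorinated ring and one hydrogen; C9 is a methylene group between them. C1 and C7 are both drawn as stereocentres.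

Both barriers are electronic energies in the gas phase, counted from the complex of the two partners, on geometries from B3LYP-D3(BJ)/def2-SVP. Counted from the separated molecules this step's barrier at B3LYP-D3(BJ)/def2-SVP is negative, -1.2 kcal/mol: the two first bind to a complex 12.1 kcal/mol below them, and the saddle point still lies below where they started; so the barriers here count from that complex. The depth of the complex is no sharp number here: in a double-zeta basis close partners borrow each other's basis functions, and that lowers both the complex and the transition state by a few kcal/mol against the separated molecules. Between B3LYP-D3(BJ)/def2-SVP and B3LYP-D3(BJ)/def2-TZVP this step's barrier moves by +4.3 kcal/mol: from 10.9 kcal/mol to 15.2 kcal/mol. Its class, 450 steps computed alike, has a median of +5.7 kcal/mol for that change, with eight of ten from +4.5 kcal/mol to +6.9 kcal/mol: this step lies under the lower end of that span. A next step of this class computed alike: its barrier at B3LYP-D3(BJ)/def2-SVP plus the class's median, give or take 1.2 kcal/mol, is what to expect at B3LYP-D3(BJ)/def2-TZVP: it held in eight of ten or more of these steps. For this step the sum did not come within the allowance: 16.6 kcal/mol, 1.4 kcal/mol from its barrier at B3LYP-D3(BJ)/def2-TZVP; taken as it is, the barrier at B3LYP-D3(BJ)/def2-SVP misses that at B3LYP-D3(BJ)/def2-TZVP by 4.3 kcal/mol; this step is one of the 450 steps counted.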